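How high is the barrier of the step `COC(OC)/[CH:7]=[CH:1]/[CH2:5][N:9]=[N+:8]=[N-:2]>>COC(OC)[C@H:7]([CH:1]=[CH2:5])[N:2]=[N+:8]=[N-:9]`, and what margin belongs on a further step of the same class?

The bond N2-C7 has to form and the bond N9-C5 has to break. The step drawn here, read from left to right, is a [3,3]-sigmatropic shift of an allylic azide (Winstein rearrangement). The reactant `COC(/[CH:7]=[CH:1]/[CH2:5][N:9]=[N+:8]=[N-:2])OC` is an open chain with no ring. Its carbon C5 is a methylene group that carries the azide through N9; the azide chain runs on to the middle atom N8, which bears the formal positive charge, and ends at N2, which bears the formal negative charge. C5 is joined to C1, and C1 is joined by a trans double bond to C7. C1 and C7 each carry one hydrogen, and C7 also carries the acetal carbon with its two methoxy groups. In the product `[CH2:5]=[CH:1][C@H:7]([N:2]=[N+:8]=[N-:9])C(OC)OC`, C7 bears the azide through N2 and is a stereocentre as drawn. C1-C7 drops to a single bond, and C5-C1 rises to a double bond, which makes C5 a terminal methylene group. N9 is now the terminal nitrogen, with the formal negative charge.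

The two barriers are taken from the reactant at its lowest located minimum; one level serves throughout, B3LYP-D3(BJ)/def2-SVP in the gas phase, for geometries and harmonic frequencies too; in this class one molecule passes through the saddle point. Vibrations keep half a quantum each even at absolute zero: the zero-point energy; its change on the way to the saddle point goes into the barrier. -1.1 kcal/mol: that is the correction of this step, whose barrier is 24.4 kcal/mol in electronic energy and 23.3 kcal/mol with zero-point energy. In the 71 steps counted for this class the median correction is -1.4 kcal/mol, four in five from -1.6 kcal/mol to -1.1 kcal/mol; this step's correction lies at the upper end of that range. With only the electronic barrier of a further step in hand: take off 1.4 kcal/mol, keep 0.3 kcal/mol as margin; at least four of five counted steps lay inside. Applied here the rule yields 23.0 kcal/mol, the calculation 23.3 kcal/mol; that leaves 0.3 kcal/mol, which is inside the margin.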